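`[CH2:1]=[CH2:8].N#Cc1ccc([C:3](=[O:9])[O:5][OH:10])cc1>>[CH2:1]1[CH2:8][O:10]1.N#Cc1ccc([C:3]([OH:9])=[O:5])cc1`

`C[CH:8]=[CH2:1].N#Cc1ccc([C:3](=[O:9])[O:5][OH:10])cc1>>C[C@@H:8]1[CH2:1][O:10]1.N#Cc1ccc([C:3]([OH:9])=[O:5])cc1`

Taken from left to right as drawn, the one reaction is an epoxidation of an alkene by a peracid (the Prilezhaev reaction) and so is the other.

A methyl group on C8 in the methyl member takes the place of a hydrogen on C8 in the hydrogen member. The left-hand side of the hydrogen member has ethene and the peracid; the left-hand side of the methyl member has propene and the same peracid. In each alkene, C1 and C8 are joined by a double bond. The peracid is a benzene ring with a cyano group para to a peroxy acid group, in which C3 bears O9 and O5, O5 is bonded to O10, and O10 bears H10. The right-hand side of each reaction has an epoxide, a three-membered ring of two carbons and one oxygen, and a carboxylic acid. The oxygen of that ring is O10, and its carbons are C1 and C8. In both members, C1-O10, C8-O10 and H10-O9 are new on the right-hand side, while O10-H10 and O10-O5 are gone. C1-C8 drops to a single bond, C3-O9 drops to a single bond, and O5-C3 rises to a double bond. On each side the methyl group is bonded directly to C8, an atom whose bonds change: on the left-hand side C8 is an alkene carbon, and on the right-hand side it is a ring carbon of the epoxide, drawn as a stereocentre in the methyl member.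

Either member's reaction energy is a difference between the separate, relaxed molecules of the two sides: right-hand side less left-hand side; the structures of reactants and products were optimised once, at B3LYP-D3(BJ)/def2-SVP, and both levels use them; a difference of 1.0 kcal/mol or less is too close to call; above that, the lower reaction energy is the more negative or less positive one; only the level changes; the reaction energies stay electronic and in the gas phase.

Taken at B3LYP-D3(BJ)/def2-SVP, the reaction energy is -47.7 kcal/mol in the hydrogen member's case and -49.4 kcal/mol in the methyl member's; the difference comes to 1.7 kcal/mol, and the lower value belongs to the methyl member.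

At ωB97M-V/def2-TZVP the reaction energy of the hydrogen member is -49.3 kcal/mol and that of the methyl member -51.2 kcal/mol; the methyl member's reaction energy is the lower of the two, by 1.9 kcal/mol.

The difference, the methyl member's reaction energy less the hydrogen member's, is what a formal exchange would cost or give: the methyl member's reaction forwards together with the hydrogen member's backwards.

Between B3LYP-D3(BJ)/def2-SVP and ωB97M-V/def2-TZVP the shifts in reaction energy are -1.6 kcal/mol for the hydrogen member, -1.8 kcal/mol for the methyl member; the difference between the two changes by 0.2 kcal/mol, from -1.7 kcal/mol to -1.9 kcal/mol.

The count for this class covers 570 pairs built from 412 reactions: a reaction energy shifts by 1.8 kcal/mol in the median, a difference by 0.2 kcal/mol (sizes only); eight in ten differences change by 0.5 kcal/mol at most; for the 314 pairs that can be ranked at B3LYP-D3(BJ)/def2-SVP, the ranking at ωB97M-V/def2-TZVP is the same in 289, reversed in none and too close to call in 25; this pair is part of that count.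

For a pair of the class that was not counted, take the difference at ωB97M-V/def2-TZVP to be its value at B3LYP-D3(BJ)/def2-SVP: within 0.5 kcal/mol of that value eight times out of ten; of the 314 ranked pairs the ranking survives in 289; one reaction energy alone shifts by 1.8 kcal/mol in the median, at least double the 0.2 kcal/mol of a difference; what is measured is the change of level, not the error of either level.

The rule, applied to this pair, misses by 0.2 kcal/mol, within the 0.5 kcal/mol allowed; and the methyl member keeps the lower reaction energy from B3LYP-D3(BJ)/def2-SVP to ωB97M-V/def2-TZVP.

How often such an estimate holds was counted on some computed cases of the class; for further cases it may hold less often.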